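As drawn, `[H]/[N:6]=[C:3](\C)[CH2:2][C:9](C)(O)[OH:1]>>C[C:9](O)=[O:1].C[C:3]([NH2:6])=[CH2:2]` puts a methyl group and two hydroxyl groups on C9, a methyl group and a doubly bonded N6 on C3, and two hydrogens on C2, the methylene carbon between them. A class here gathers steps in which the same bonds change; in this step a hydrogen-nitrogen bond forms, a carbon-carbon bond breaks, a hydrogen-oxygen bond breaks, a carbon-carbon single bond becomes a double bond, a carbon-oxygen single bond becomes a double bond and a carbon-nitrogen double bond becomes a single bond; its fellow members are steps that start from one molecule, from a public data set, recomputed here. Membership goes by the changing bonds and by which of them share an atom, not by what else the molecule bears; the largest member has 10 non-hydrogen atoms. The reactant is a single molecule, a geminal diol at C9 and an imine at C3, and N6 bears one hydrogen. The hydroxyl group that reacts is O1 with its hydrogen H1. The O1-H1 bond breaks and the N6-H1 bond forms, which moves H1 from oxygen to nitrogen. C9-C2 breaks, and with it the carbon skeleton comes apart into two parts. C9-O1 rises to a double bond, C2-C3 rises to a double bond, and C3-N6 drops to a single bond. At the saddle point these changes run through a ring of six atoms: O1, H1, N6, C3, C2 and C9. Two molecules come out. One is acetic acid, with O1 as its carbonyl oxygen on C9. The other is an enamine, with a methylene end at C2 and an amino group N6 on C3 that now holds H1. Electronic energies in the gas phase, barriers from the minimum at the reactant end of the path; both levels on geometries from B3LYP-D3(BJ)/def2-SVP. +4.5 kcal/mol: by so much this step's barrier moves from B3LYP-D3(BJ)/def2-SVP, 22.6 kcal/mol, to ωB97M-V/def2-TZVP, 27.1 kcal/mol. The 31 steps of its class computed alike show +5.1 kcal/mol in the median for that change, eight of ten between +3.4 kcal/mol and +7.3 kcal/mol: this step lies inside that span. Take the barrier at B3LYP-D3(BJ)/def2-SVP of a next step computed alike and add the median of its class; the barrier at ωB97M-V/def2-TZVP should lie within 2.2 kcal/mol of that: eight of ten or more of the counted steps lay inside. Two distances for this step: 4.5 kcal/mol between its barriers at B3LYP-D3(BJ)/def2-SVP and at ωB97M-V/def2-TZVP as they stand, 0.6 kcal/mol once the median is added (27.7 kcal/mol): the latter is within the allowance. This step is one of the 31 steps counted.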